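In `C[N:5](C)[CH3:9].CC(C)(O)[CH:7]=[CH2:2]>>CC(C)(O)[CH:7]([CH2:2][N:5](C)C)[CH3:9]`, the bonds to make are C7-C9 and C2-N5, and the bond to break is C9-N5. This step is classed by the bonds that change in it: a carbon-carbon bond forms, a carbon-nitrogen bond forms, a carbon-nitrogen bond breaks and a carbon-carbon double bond becomes a single bond; the other members are steps that start from two molecules, taken from a public data set and computed anew, that share this pattern. The sorting looks at the changing bonds and at which of them share an atom, at nothing beyond in the molecules; the members hold up to 10 non-hydrogen atoms.

What are the two molecules? The one on the left, `C[N:5](C)[CH3:9]`, is trimethylamine: N5 carries three methyl groups, and C9 is one of them, a carbon with three hydrogens whose one bond to a heavy atom goes to N5. The other, `[CH2:2]=[CH:7]C(C)(C)O`, is a tertiary alcohol with a terminal alkene. Its hydroxyl group stands on a carbon that also carries two methyl groups and C7. C7 has one hydrogen and is double-bonded to C2, a methylene end with two hydrogens. Neither molecule carries a formal charge as drawn.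

Where does each group go? The methyl group C9 passes from N5 to C7, N5 binds C2 in its place, and C7-C2 drops to a single bond. At the saddle point the reacting atoms C7, C2, N5 and C9 form a ring of four atoms.

What is new in the product `[CH3:9][CH:7]([CH2:2][N:5](C)C)C(C)(C)O`? C7 now bears a hydrogen, the methyl group C9, C2 and the carbon with the hydroxyl group. C2 is a methylene link between C7 and N5, and N5 is the nitrogen of a dimethylamino group.

Both barriers are electronic energies in the gas phase, counted from the separated molecules, on geometries from B3LYP-D3(BJ)/def2-SVP. This step's barrier is 78.2 kcal/mol at M06-2X/def2-TZVP and 77.2 kcal/mol at ωB97M-V/def2-TZVP: it moves by -1.0 kcal/mol. Its class, 217 steps computed alike, has a median of -0.9 kcal/mol for that change, with eight of ten from -2.0 kcal/mol to +0.2 kcal/mol: this step lies inside that span. Here the allowance outweighs the class's median move, -0.9 kcal/mol; for a next step of this class computed alike, add the class's median to its barrier at M06-2X/def2-TZVP and allow 1.1 kcal/mol either way for the barrier at ωB97M-V/def2-TZVP: of the steps counted, eight of ten or more bear that out. This step's own two misses: 1.0 kcal/mol with nothing added, 0.1 kcal/mol with the median added (77.3 kcal/mol against 77.2 kcal/mol); the second is within the allowance. This step is itself among the 217 steps counted.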